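In `O=S(=O)(c1ccccc1)[N:4]=[N+:1]=[N-:8].C[C:5]#[C:9]Br>>C[c:5]1[n:8][n:1][n:4](S(=O)(=O)c2ccccc2)[c:9]1Br` two bonds have to be made, N4-C9 and N8-C5, and none is drawn as breaking. As drawn, from left to right, this step is a 1,3-dipolar cycloaddition of an azide to an alkyne. One molecule, `[N-:8]=[N+:1]=[N:4]S(=O)(=O)c1ccccc1`, is benzenesulfonyl azide, with a chain of three nitrogen atoms, N4, N1 and N8. N1, the middle atom, carries the formal positive charge, and N8, the terminal atom, carries the formal negative charge and has no other substituent. N4, at the opposite end of the chain, is bonded to the sulfur of the sulfonyl group, and that sulfur also holds two oxygen atoms and a phenyl ring. The other molecule, `C[C:5]#[C:9]Br`, is a bromoalkyne: C5 and C9 are joined by a triple bond, C5 bears a methyl group and C9 bears a bromine atom. The nitrogen end with the sulfonyl group therefore meets the carbon with bromine, and the bare nitrogen end meets the carbon with methyl. At the saddle point the reacting atoms form a ring of five atoms. The product, `C[c:5]1[n:8][n:1][n:4](S(=O)(=O)c2ccccc2)[c:9]1Br`, holds a new triazole ring, in which N4-N1, N1-N8 and C9-C5 are ring bonds; N4 bears the sulfonyl group, C9 the bromine atom and C5 the methyl group. In this class two molecules meet at the saddle point; level, geometries and harmonic frequencies: B3LYP-D3(BJ)/def2-SVP, gas phase; both barriers count from the separated molecules. The energy that vibrations keep at absolute zero, the zero-point energy, differs between starting point and saddle point: that difference is added to the electronic barrier. The electronic barrier of this step, 16.2 kcal/mol, becomes 16.7 kcal/mol with zero-point energy: the correction amounts to +0.5 kcal/mol. +0.7 kcal/mol is the median correction over 177 of the class's steps, and +0.5 kcal/mol to +0.9 kcal/mol holds four in five of them; the step told here lies at the lower end of that range. To estimate a further step of this class, add 0.7 kcal/mol to its electronic barrier and expect to be within 0.2 kcal/mol, as for at least four in five counted steps. Applied here the rule yields 16.9 kcal/mol, the calculation 16.7 kcal/mol; that leaves 0.2 kcal/mol, which is inside the margin.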